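The bonds to be made and broken can be read from the drawing, `C[C:6](=[O:9])[N:1](c1ccco1)[Si:4](C)(C)C>>C/[C:6]([O:9][Si:4](C)(C)C)=[N:1]\c1ccco1`: Si4-N1 breaks and Si4-O9 forms. In the same step N1-C6 rises to a double bond and C6-O9 drops to a single bond. As drawn, from left to right, this step is a 1,3-shift of a silyl group from nitrogen to oxygen.

In the reactant, N1 carries three groups: C6, the trimethylsilyl silicon Si4, and a five-membered ring with one oxygen, attached at the ring carbon next to that oxygen. C6 bears a methyl group and is doubly bonded to O9. Nitrogen and oxygen are both attached to C6, so Si4 travels along the chain N1, C6, O9. The ring and the methyl group keep their connections in the drawing.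

What, then, is meant by the barrier of this step? How high is the saddle point, and from which starting point is that height counted? How far does the number move with the level of theory, and how far with the medium?

A convention comes first: unless something else is named, an energy here is an electronic energy at ωB97M-V/def2-TZVP on geometries from B3LYP-D3(BJ)/def2-SVP in the gas phase, and a barrier is counted from the reactant at its lowest located minimum. For this step, the calculation arrives at a barrier of 17.7 kcal/mol in electronic energy above the reactant at its lowest located minimum at ωB97M-V/def2-TZVP//B3LYP-D3(BJ)/def2-SVP in the gas phase.

A single molecule enters the step, and the count can begin at either of two places. The second starting point is the minimum at the reactant end of the path, and from there the computed value is a barrier of 17.7 kcal/mol in electronic energy above the minimum at the reactant end of the path at ωB97M-V/def2-TZVP//B3LYP-D3(BJ)/def2-SVP in the gas phase.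

Next comes the level of theory, with the geometries held fixed. On the geometries optimised at B3LYP-D3(BJ)/def2-SVP, the saddle point's and those of the minima on both sides, the barrier in electronic energy above the reactant at its lowest located minimum in the gas phase comes to 18.6 kcal/mol at B3LYP-D3(BJ)/def2-SVP, 16.5 kcal/mol at B3LYP/6-31G(d), 18.2 kcal/mol at B3LYP-D3(BJ)/def2-TZVP, 17.5 kcal/mol at PBE0-D3(BJ)/def2-SVP and 17.7 kcal/mol at ωB97M-V/def2-TZVP.

Each of the other levels can also be set against the level that supplied the geometries. In one comparison, set against B3LYP-D3(BJ)/def2-SVP, B3LYP/6-31G(d)//B3LYP-D3(BJ)/def2-SVP lowers the barrier, counted from the reactant at its lowest located minimum, by 2.1 kcal/mol, both in electronic energy in the gas phase. In a second, set against B3LYP-D3(BJ)/def2-SVP, B3LYP-D3(BJ)/def2-TZVP//B3LYP-D3(BJ)/def2-SVP moves the barrier, counted from the reactant at its lowest located minimum, by 0.4 kcal/mol, which counts as about the same, both in electronic energy in the gas phase. In a third, set against B3LYP-D3(BJ)/def2-SVP, PBE0-D3(BJ)/def2-SVP//B3LYP-D3(BJ)/def2-SVP lowers the barrier, counted from the reactant at its lowest located minimum, by 1.1 kcal/mol, both in electronic energy in the gas phase.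

The medium is the last variable here, and two solvents are treated, each with two continuum models. For the first solvent, going from the gas phase to a conductor-like polarizable continuum model of acetonitrile at B3LYP-D3(BJ)/def2-SVP, in electronic energy, moves the barrier, counted from the reactant at its lowest located minimum, by 1.0 kcal/mol, which counts as about the same. With its second model, going from the gas phase to the SMD (solvation model based on density) continuum model of acetonitrile at B3LYP-D3(BJ)/def2-SVP, in electronic energy, moves the barrier, counted from the reactant at its lowest located minimum, by 0.5 kcal/mol, which counts as about the same. For the other solvent, going from the gas phase to a conductor-like polarizable continuum model of toluene at B3LYP-D3(BJ)/def2-SVP, in electronic energy, moves the barrier, counted from the reactant at its lowest located minimum, by 0.5 kcal/mol, which counts as about the same. With its second model, going from the gas phase to the SMD (solvation model based on density) continuum model of toluene at B3LYP-D3(BJ)/def2-SVP, in electronic energy, moves the barrier, counted from the reactant at its lowest located minimum, by 0.2 kcal/mol, which counts as about the same.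

Where does the step lead? The path ends at `C/C(=N\c1ccco1)O[Si](C)(C)C`, in which silicon is bonded to oxygen and nitrogen is doubly bonded to carbon. The step has a reaction energy of 2.6 kcal/mol in electronic energy between the minima at the two ends of the path at ωB97M-V/def2-TZVP//B3LYP-D3(BJ)/def2-SVP in the gas phase. The calculation also yields a reaction energy of 1.8 kcal/mol in electronic energy between the minima at the two ends of the path at B3LYP-D3(BJ)/def2-SVP in the gas phase.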